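Start with the groups that sit at the reacting atoms in this step: `CC(=O)[N:3]=[S@:5](C)[CH2:2][CH:8]=[CH2:1]>>CC(=O)[N:3]([CH2:1][CH:8]=[CH2:2])[S:5]C`. As drawn, from left to right, this step is a [2,3] rearrangement of an allyl sulfilimine to an N-allyl sulfenamide. What is the molecule on the left? Its sulfur, S5, carries a methyl group, a double bond to the nitrogen N3 and, through C2, the allyl chain, which ends in the C1-C8 double bond; N3 carries an acetyl group. And the molecule on the right? It is an open chain in which N3 is bound to the acetyl group, to S5 and to C1. Which bonds change? C1-N3 forms and C2-S5 breaks. C8-C2 rises to a double bond, and C1-C8 drops to a single bond. The sulfur-nitrogen double bond of the left side is drawn single on the right. Where do the reacting carbons stand? Both are methylene ends of the one allyl chain: C2 bears sulfur on the left, and C1 bears nitrogen on the right. Sulfur is drawn with a defined configuration on the left and is no stereocentre on the right.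

Both reaction energies are taken between the reactant and the product, each at its lowest located minimum, the reactant side's energy being taken off the product side's; throughout this class one molecule becomes another; geometries, harmonic frequencies and energies are all computed at B3LYP-D3(BJ)/def2-SVP in the gas phase. This step's reaction energy: -27.9 kcal/mol in electronic energy, -26.9 kcal/mol with zero-point energy; the correction is +1.0 kcal/mol. Zero-point energy is what vibrations hold even at absolute zero, and the correction is its change from the reactant side to the product side; as many molecules leave as entered, and what changes is how stiff the vibrations are. Taking every class together, over 17,607 computed steps in which one molecule becomes another, none larger than 26 non-hydrogen atoms, the median of the corrections is 0.0 kcal/mol and four in five fall between -0.9 kcal/mol and +1.9 kcal/mol; for any such step of a class not counted here the rule by the count of molecules lets the electronic reaction energy stand as the estimate; margin 1.9 kcal/mol. In this one class 70 steps are counted: median correction +1.1 kcal/mol, four fifths of them between +0.6 kcal/mol and +1.3 kcal/mol; this step lies inside that range. The class's own rule puts the reaction energy with zero-point energy of a further step of the class at its electronic reaction energy plus 1.1 kcal/mol, margin 0.5 kcal/mol (how far that range reaches from its median: at least four in five of the counted steps stay within that margin); the two margins come from how far the corrections scatter; the error of the level itself is in neither. On this step the rule by the count of molecules adds nothing: -27.9 kcal/mol against -26.9 kcal/mol computed, 1.0 kcal/mol apart, inside the count's margin of 1.9 kcal/mol. Worked with the class's median, -27.9 kcal/mol plus 1.1 kcal/mol comes to -26.8 kcal/mol, which lies 0.1 kcal/mol from the computed -26.9 kcal/mol, inside the class's margin of 0.5 kcal/mol; of the two the class's rule lands nearer. Oxidised sulfur needs a larger basis than def2-SVP. B3LYP-D3(BJ)/def2-SVP puts this step's electronic reaction energy too low: on the same geometries ωB97M-V/def2-TZVP gives -20.1 kcal/mol.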